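`c1coc([C:12]2=[CH:11][CH2:13][CH2:9][CH:2]=[CH:3]2)c1.N#C/[CH:10]=[CH:5]\C#N`

The bonds to be made and broken, H13-C10, H9-C5, H13-C13 and C9-H9, are read off this drawing: `c1coc([C:12]2=[CH:11][CH2:13][CH2:9][CH:2]=[CH:3]2)c1.N#C/[CH:10]=[CH:5]\C#N>>c1coc(-[c:12]2[cH:3][cH:2][cH:9][cH:13][cH:11]2)c1.N#C[CH2:10][CH2:5]C#N`. The step drawn here, read from left to right, is a transfer of two hydrogens from a dihydroarene to an alkene, drawn as one step.

The hydrogen giver is a six-membered carbon ring with two double bonds, C12-C11 and C2-C3. C12 and C3 are bonded directly. C12 carries a furan ring, attached through the furan carbon next to the oxygen, and it bears no hydrogen. C11, C2 and C3 each bear one hydrogen. The other two ring atoms, C13 and C9, are adjacent methylene carbons: C13 stands between C9 and C11, and C9 stands between C13 and C2. H13 is one of the two hydrogens on C13, and H9 is one of the two on C9. The hydrogen taker is a four-carbon dinitrile drawn cis: C10 and C5 are joined by a double bond, and each bears one hydrogen and one cyano group, with both cyano groups on the same side of C10-C5.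

H13-C13 breaks and H13-C10 forms, so H13 passes from C13 to C10. C9-H9 breaks and H9-C5 forms, so H9 passes from C9 to C5. C10-C5 drops to a single bond. In the six-membered ring, C13-C9, C13-C11 and C9-C2, single as drawn in the reactant, gain double-bond character, and C2-C3 and C12-C11, double as drawn there, become ring bonds of a benzene ring. That new benzene ring carries the furan ring on C12 and one hydrogen on each of C13 and C9, and the new saturated dinitrile has two hydrogens and a cyano group on each of C10 and C5.

Gas phase, electronic energies, barriers from the separated molecules; the geometries come from B3LYP-D3(BJ)/def2-SVP. At M06-2X/def2-TZVP this step's barrier is 28.1 kcal/mol, at ωB97M-V/def2-TZVP 30.1 kcal/mol: a move by +2.0 kcal/mol. The class's own record, 33 steps computed alike: a median move of +1.3 kcal/mol, eight of ten from +0.9 kcal/mol to +1.7 kcal/mol: this step lies over the upper end of that span. A next step of this class computed alike: its barrier at M06-2X/def2-TZVP plus the class's median, give or take 0.4 kcal/mol, is what to expect at ωB97M-V/def2-TZVP: it held in eight of ten or more of these steps. For this step the sum did not come within the allowance: 29.4 kcal/mol, 0.7 kcal/mol from its barrier at ωB97M-V/def2-TZVP; without the median added the miss is 2.0 kcal/mol; this step is one of the 33 steps counted.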